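Problem as set: for `[H]/N=[C:5](/N)[C:1](C)(N)[CH:9]=[N+:4]=[C-:8]C>>[H]\N=[C:5](N)/[C:8](C)=[N:4]\[CH:9]=[C:1](\C)N`, how high is the barrier, and what is the reaction energy? Unless something else is named, an energy here is an electronic energy at B3LYP-D3/TZVP in the gas phase, and a barrier is counted from the reactant as the data set optimised it on its own. Bond orders and charges are ours, at B3LYP-D3(BJ)/def2-SVP on the geometries of the RGD1 data set; the energies are that set's own, at B3LYP-D3/TZVP; the set assigned the saddle point to this reaction with a trained classifier, and it reports no path followed from it at a DFT level.

Solution. Read the drawn structures before anything else. In the reactant, C1 is a quaternary carbon carrying a methyl group, an amino group, the amidine carbon C5 and C9. From C9 the chain goes on to N4, drawn with a positive formal charge, and then to C8, drawn with a negative formal charge and bearing a methyl group. In the product no formal charges are drawn, and C5 sits on C8. So C5-C1 breaks and C5-C8 forms. The amidine group changes its place from one terminus of the four-atom chain C1, C9, N4, C8 to the other. As drawn, C1-C9 rises to a double bond and C9-N4 drops to a single bond. At the saddle point the reacting atoms C5, C1, C9, N4 and C8 make a ring of five atoms.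

Which questions remain? How long are the two partial bonds to C5 at the saddle point, and how high is the climb?

What one would guess from the structures alone: the forecaster reasoned that losing the drawn charge separation and gaining conjugation should make the step strongly downhill. It reasoned that this should pull the transition state early and keep the barrier moderate. The forecaster pictured C5 carrying positive character spread over its two nitrogens, and it thought that the negative character left on C1 would be spread over C9 and N4. The forecaster argued that the carbanionic C8 should welcome C5. The forecaster concluded that both partial bonds would be stretched, and it expected the forming one to be the longer. It thought the methyl groups would lengthen both somewhat.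

Now the calculation. For the geometry, the saddle point shows 2.09 Å for C5-C8 and 1.90 Å for C5-C1 at the transition state. On the forming bond: the forecast of 2.35 Å for C5-C8 is 0.26 Å longer than the calculated value. On the breaking bond: the forecast of 2.20 Å for C5-C1 is 0.30 Å longer than the calculated value.

Note on terms: by bond order is meant the Wiberg bond order in the IAO basis, by charge the IAO charge, at B3LYP-D3(BJ)/def2-SVP on the data set's geometries. The calculation gives a bond order of 0.39 for C5-C8 at the transition state and a bond order of 0.58 for C5-C1. On how far each has come: C5-C8 stands at 41% of its change in bond order, and C5-C1 stands at 38% of its change in bond order. The two chain bonds show a bond order of 1.17 for C1-C9 and a bond order of 1.42 for C9-N4. On the position of the saddle point: this is an early transition state. The calculation also gives a synchronicity of 0.96 at the transition state.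

How much charge sits on the three carbons? The calculation finds C5 with a charge of 0.21 e at the transition state, C8 with a charge of 0.10 e and C1 with a charge of 0.11 e.

Now the energies. The calculation gives a 41.0 kcal/mol barrier in electronic energy at B3LYP-D3/TZVP in the gas phase (above the reactant as the data set optimised it on its own). On the barrier: the blind forecast of 29.0 kcal/mol for the barrier in electronic energy at B3LYP-D3/TZVP in the gas phase (above the reactant as the data set optimised it on its own) lies 12.0 kcal/mol under the calculated value. For the balance of the two sides the calculation gives a -37.3 kcal/mol reaction energy in electronic energy at B3LYP-D3/TZVP in the gas phase (between the molecules of the two sides, each as the data set optimised it on its own). For the way back it gives a reverse barrier of 78.3 kcal/mol in electronic energy at B3LYP-D3/TZVP in the gas phase (above the product as the data set optimised it on its own).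

Answer: a barrier of 41.0 kcal/mol in electronic energy at B3LYP-D3/TZVP in the gas phase (above the reactant as the data set optimised it on its own); a reaction energy of -37.3 kcal/mol in electronic energy at B3LYP-D3/TZVP in the gas phase (between the molecules of the two sides, each as the data set optimised it on its own).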